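`CCC(=O)[N-:4][N+:5](C)=[CH2:6].[CH:3]#[CH:1]`

A propanoyl group sits on N4 and a methyl group on N5 in the reaction `CCC(=O)[N-:4][N+:5](C)=[CH2:6].[CH:3]#[CH:1]>>CCC(=O)[N:4]1[N:5](C)[CH2:6][CH:3]=[CH:1]1`. N4 and N5 are joined by a single bond; N4 carries the formal negative charge and N5 the formal positive charge. The carbonyl carbon of the propanoyl group is bonded directly to N4. N5 is double-bonded to C6, a methylene end with two hydrogens and no further group. The second molecule is ethyne: C3 and C1 are the two carbons of its triple bond, and each bears one hydrogen. Two bonds form, and they join the two outer atoms of the chain of N4, N5 and C6 to the two alkyne carbons. C6-C3 forms at the methylene end, and N4-C1 forms at the nitrogen that holds the propanoyl group. In the same step C6-N5 drops to a single bond, and C3-C1 goes from a triple to a double bond. No bond breaks. The product holds a new ring of five atoms. In it the formal charges on N4 and N5 are gone, and N4 bears C1 as its new neighbour.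

A card (a summary in numbers, counted over reactions of one class) of this reaction's class rests on 30 reactions that we have computed ourselves; each is, as drawn, a 1,3-dipolar cycloaddition of an azomethine imine to an alkyne; all of them pair an azomethine imine with ethyne or a disubstituted alkyne. The setting: electronic energy, ωB97M-V/def2-TZVP//B3LYP-D3(BJ)/def2-SVP, the gas phase; a barrier is measured from the separated molecules. The card's barriers: median 11.4 kcal/mol; eight in ten from 8.5 kcal/mol to 13.8 kcal/mol. The card's test on itself: each member is left out in turn and given the median of the others; the mean absolute error is 1.9 kcal/mol, and 53% of the estimates lie within two kcal/mol. The estimate for this reaction is 11.3 kcal/mol: the median of the members beside it. The calculation on this reaction itself puts the barrier at 12.3 kcal/mol. This reaction's barrier falls inside the span of eight of ten of the card's barriers. The estimate missed by 1.0 kcal/mol, too low; that is smaller than the card's mean error of 1.9 kcal/mol. At the saddle point, for C6-C3 eight of ten of the card's reactions have 2.11 Å to 2.28 Å, the card estimates 2.17 Å, and the calculation gives 2.28 Å; for N4-C1 eight of ten of the card's reactions have 2.30 Å to 2.55 Å, the card estimates 2.40 Å, and the calculation gives 2.30 Å.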